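`COC(=O)O[C:10]1=[C:8](Cl)[C:4](=[O:5])[C:9](=[O:1])[O:3]1>>COC(=O)O[C:10]([C:8](Cl)=[C:4]=[O:5])=[O:3].[C-:9]#[O+:1]`

`CC(C)[C:10]1=[C:8](Cl)[C:4](=[O:5])[C:9](=[O:1])[O:3]1>>CC(C)[C:10]([C:8](Cl)=[C:4]=[O:5])=[O:3].[C-:9]#[O+:1]`

As drawn, from left to right, either reaction is a loss of carbon monoxide from a furan-2,3-dione to an alpha-oxoketene.

The methoxycarbonyloxy member and the isopropyl member share the same core. Each reactant is a five-membered ring of four carbons and one oxygen, with carbonyl groups on two adjacent ring carbons and a ring double bond that carries a chlorine. Going round the ring, O3 is bonded to C9, which carries O1 as its carbonyl oxygen. C9 is bonded to C4, which carries O5 in the same way. C4 is bonded to C8, the carbon with the chlorine, C8 is double-bonded to C10, and C10 is bonded back to O3.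

In both members two bonds break, O3-C9 and C9-C4, which opens the ring and sends C9 off with O1 as carbon monoxide. In the remaining chain, O3-C10 rises to a double bond, C8-C10 drops to a single bond and C4-C8 rises to a double bond; in the departing carbon monoxide, C9-O1 rises to a triple bond. The products are carbon monoxide and an open-chain ketene: C4 carries O5, C8 holds the chlorine, and C10 is a carbonyl carbon with O3 as its oxygen.

The one group that is changed sits on C10. It is a methoxycarbonyloxy group, joined through an oxygen, in the methoxycarbonyloxy member, and an isopropyl group, joined through its central carbon, in the isopropyl member. C10 stays bonded to the same three atoms throughout, and it is next to O3, one end of a bond that breaks.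

A barrier means, for both members, the height above the reactant at its lowest located minimum; the geometries come from the gas phase for both media; gaps of 1.0 kcal/mol or less are left uncalled; every barrier below is an electronic energy at B3LYP-D3(BJ)/def2-SVP.

The barriers in the gas phase are 21.2 kcal/mol for the methoxycarbonyloxy member and 30.7 kcal/mol for the isopropyl member, a gap of 9.5 kcal/mol with the methoxycarbonyloxy member as the lower.

In a conductor-like polarizable continuum model of acetonitrile the barrier is 22.7 kcal/mol for the methoxycarbonyloxy member and 34.2 kcal/mol for the isopropyl member; the gap is 11.5 kcal/mol, and the lower barrier is the methoxycarbonyloxy member's.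

The change from the gas phase to the conductor-like model of acetonitrile moves the methoxycarbonyloxy member's barrier by +1.5 kcal/mol and the isopropyl member's by +3.5 kcal/mol; the isopropyl member's barrier less the methoxycarbonyloxy member's makes a gap of +9.5 kcal/mol before the change and of +11.5 kcal/mol after, a move of 2.0 kcal/mol.

With 345 pairs of 238 reactions of this class counted, the same change of medium moves a barrier by 3.0 kcal/mol in the median and a pair's gap by 0.4 kcal/mol, sizes without sign; eight of ten gaps move by 0.9 kcal/mol or less; the order that is called in the gas phase, in 196 pairs, stands in the conductor-like model of acetonitrile in 183, is turned round in none and is too close to call in 13; this pair is among those counted.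

For a further pair of this class, take the gap in the gas phase as the estimate of the gap in the conductor-like model of acetonitrile, usually to within 0.9 kcal/mol; the barriers themselves move at least twice as far: 3.0 kcal/mol in the median against 0.4 kcal/mol; these numbers leave aside how near the continuum model comes to the truth.

Here the gap moves by 2.0 kcal/mol and so lies beyond the 0.9 kcal/mol that eight of ten keep; the pair's order holds: the methoxycarbonyloxy member has the lower barrier in the gas phase and in the conductor-like model of acetonitrile.

How often such an estimate holds was counted on some computed cases of the class; for further cases it may hold less often.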